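`FC(F)(F)[C:4]#[N+:7][O-:8].COC(=O)[C:3](Br)=[CH2:6]`

The ring of atoms in which the bonds change has five members at the transition state, namely C4, N7, O8, C6 and C3, and they come from the two molecules of this reaction: `FC(F)(F)[C:4]#[N+:7][O-:8].COC(=O)[C:3](Br)=[CH2:6]>>COC(=O)[C@:3]1(Br)[C:4](C(F)(F)F)=[N:7][O:8][CH2:6]1`. Three of them, C4, N7 and O8, form a chain in `[O-:8][N+:7]#[C:4]C(F)(F)F`, a nitrile oxide with a trifluoromethyl group on C4. In that chain C4 is triply bonded to N7, N7 bears a formal plus charge and O8 bears a formal minus charge. The other two, C3 and C6, are the carbons of the double bond in `[CH2:6]=[C:3](Br)C(=O)OC`, an acrylate with a bromine on its double bond. C3 carries the bromine and the methyl ester group, and C6 is a methylene end with its two hydrogens.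

Look at the ends: the chain ends in C4 and O8, the double bond ends in C3 and C6, so two new bonds close the ring. The product, `COC(=O)[C@@:3]1(Br)[CH2:6][O:8][N:7]=[C:4]1C(F)(F)F`, shows which way round the two molecules meet: the carbon end of the chain goes to the carbon bearing bromine and ester, and the oxygen end goes to the methylene end. So C4-C3 forms and O8-C6 forms. C4-N7 drops to a double bond and C3-C6 drops to a single bond.

Nothing leaves: the bromine and the ester group stay on C3, the trifluoromethyl group stays on C4, and every atom of both molecules ends up in the product. C3 starts with three neighbours, the bromine, the ester carbon and C6, and ends with four, with C4 as the new one. It bears no hydrogen, and it is a stereocentre, drawn as a single hand. C6 keeps its two hydrogens and ends up bonded to O8. N7 and O8 lose their formal charges: the product has none, with N7 doubly bonded to C4 and singly bonded to O8. In the calculation all of this happens in one step, through a transition state in which the ester carbonyl group is s-cis to the C3-C6 double bond.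

Energies are electronic, at B3LYP-D3(BJ)/def2-SVP; the barrier is counted from the complex of the two partners; each number in a solvent rests on single points at the gas-phase geometries and is set against the gas phase; 0.5 kcal/mol or less counts as about the same. The calculation gives the step a barrier of 15.1 kcal/mol in the gas phase. In the conductor-like model acetonitrile raises the barrier by 0.5 kcal/mol and toluene raises it by 0.3 kcal/mol: both count as about the same as in the gas phase. In SMD acetonitrile raises the barrier by 0.7 kcal/mol and toluene raises it by 0.6 kcal/mol. For each solvent the two continuum models, the conductor-like one and SMD, give barriers within 0.5 kcal/mol of each other. The charges are IAO charges. The labelled atoms are C3 and C6 of the double bond and C4, N7 and O8 of the nitrile oxide, and at them C4-C3 and O8-C6 form, C4-N7 drops to a double bond and C3-C6 drops to a single bond. Signs aside, the labelled atoms bear 0.24 e less charge at the transition state than at the reactant end of the path. Of every 100 of the 7,221 steps computed alike whose labelled atoms bear over 0.10 e less charge, signs aside, at the transition state, acetonitrile in the conductor-like model lowers the barrier in 31, leaves it about the same in 37 and raises it in 32: this step is one of the 37 with about the same barrier; in SMD acetonitrile raises this step's barrier.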